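Notes to self on the cyano nitrile oxide addition. The forecaster saw only the drawn structures, the list of bonds that change, the method and the medium. It saw no geometry, no energy and no bond order from the calculation.

What the drawings show: `N#C[C:4]#[N+:1][O-:2].COC[C:6](C(=O)OC)=[CH2:8]>>COC[C@@:6]1(C(=O)OC)[O:2][N:1]=[C:4](C#N)[CH2:8]1`. For naming, partner A is `N#C[C:4]#[N+:1][O-:2]`, which bears N1, O2 and C4, and partner B is `[CH2:8]=[C:6](COC)C(=O)OC`, which bears C6 and C8. The dipole is the chain C4, N1, O2, with a cyano group on C4, a formal plus on N1 and a formal minus on O2. The alkene is C6 and C8. C8 is a bare methylene end, while C6 carries a methyl ester group and a methoxymethyl group. C4-C8 forms and O2-C6 forms, which closes a ring of five atoms in the product `COC[C@:6]1(C(=O)OC)[CH2:8][C:4](C#N)=[N:1][O:2]1`. In the drawing C4-N1 drops to a double bond and C8-C6 drops to a single bond.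

Now the reasoning toward the guesses. The forecaster reasoned that the cyano group pulls the frontier orbitals of the dipole down and that the ester makes the alkene poor in electrons as well. It thought that the pairing would therefore be a less than ideal donor and acceptor match. Against that, the forecaster argued that nitrile oxides should be reactive dipoles that cost little to bend, and that attraction between the two polarizable molecules should help. It also expected the s-cis arrangement of the ester to be the comfortable path. From this balance the forecaster concluded that the climb should be an easy one.

On geometry, the forecaster reasoned that the open methylene end would let the carbon-carbon contact carry the bonding at the saddle point. It expected the oxygen to approach a carbon with two substituents at a greater distance. The forecaster judged that both contacts would still be far from their final lengths and that the fragments would be only mildly bent, so it expected a saddle point close to the reactant side.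

On to the computed results, geometry to begin with. The saddle point has the reacting atoms in a ring of five atoms, s-cis, and it carries a single imaginary frequency of 382i cm-1. The optimised structure has C4-C8 at 2.21 Å at the transition state. The forecast of 2.15 Å for C4-C8 is 0.06 Å shorter than the calculated value and counts as a hit. The carbon-oxygen contact comes next, with O2-C6 at 2.46 Å. For this length, the forecast of 2.45 Å for O2-C6 is 0.01 Å shorter than the calculated value and counts as a hit. As reference points, the finished ring has C4-C8 at 1.51 Å at the product end of the path and O2-C6 at 1.47 Å.

How far have the bonds come? A convention before that: the bond orders are of Wiberg's kind, in the IAO basis and the charges are IAO charges, at B3LYP-D3(BJ)/def2-SVP. Among the forming bonds, the bond order of C4-C8 at the transition state, 0.28, is larger than that of O2-C6, 0.15. In terms of progress, on average the two forming bonds stand at 23% of their change in bond order at the transition state. The dipole and alkene bonds show a bond order of 2.00 for C4-N1, a bond order of 1.61 for C8-C6 and a bond order of 1.49 for N1-O2. Regarding the position of the saddle point, the blind forecast that the transition state would be early holds: this is an early transition state. Also worth noting, along the path the bonds change in one stage.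

Charge flow and orbitals for later use: partner A has taken up 0.04 e of charge at the transition state. On the frontier gaps, the gap from the HOMO of partner A to the LUMO of partner B at B3LYP-D3(BJ)/def2-SVP, 7.1 eV, is larger than the gap from the HOMO of partner B to the LUMO of partner A at B3LYP-D3(BJ)/def2-SVP, 4.9 eV.

Energies. The convention: barriers are counted from the separated molecules; unless something else is named they are given in electronic energy, in the gas phase, at PBE0-D3(BJ)/def2-TZVP//B3LYP-D3(BJ)/def2-SVP. Bending the fragments has its price, and the electronic distortion energy of partner B at B3LYP-D3(BJ)/def2-SVP in the gas phase, 5.6 kcal/mol, is smaller than that of partner A, 16.5 kcal/mol. Set against that stands an electronic interaction energy of -14.1 kcal/mol between the two distorted partners at the transition state at B3LYP-D3(BJ)/def2-SVP in the gas phase. At the geometry level the calculation finds a barrier in electronic energy above the separated molecules at B3LYP-D3(BJ)/def2-SVP in the gas phase that comes to 8.1 kcal/mol. The product side comes with a reaction energy in electronic energy between the separate, relaxed molecules of the two sides at PBE0-D3(BJ)/def2-TZVP//B3LYP-D3(BJ)/def2-SVP in the gas phase that comes to -46.3 kcal/mol. The number to remember is a barrier in electronic energy above the separated molecules at PBE0-D3(BJ)/def2-TZVP//B3LYP-D3(BJ)/def2-SVP in the gas phase that comes to 10.4 kcal/mol. The blind forecast of 9.0 kcal/mol for the barrier in electronic energy above the separated molecules at PBE0-D3(BJ)/def2-TZVP//B3LYP-D3(BJ)/def2-SVP in the gas phase lies 1.4 kcal/mol under the calculated value and counts as a hit.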